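Question: how high is the barrier of the step `C[Si](C)(C)O[C@H:7]1[C:8](C)=[CH:6][C:1]1=O>>C[Si](C)(C)O/[CH:7]=[C:8](\C)[CH:6]=[C:1]=O`, and from what does the quoted number take its value?

The reactant holds a four-membered ring with a carbonyl group and one ring double bond. C1 is the carbonyl carbon. Next to it on one side stands C7, which carries the trimethylsilyloxy group and one hydrogen; next to it on the other side stands C6, which carries one hydrogen. C8 lies between C6 and C7, carries the methyl group and shares the ring double bond with C6.

As drawn, from left to right, this step is an electrocyclic ring opening of a cyclobutenone to a vinylketene.

The bond C1-C7 breaks. C1-C6 rises to a double bond, and C8-C7 rises to a double bond. C6-C8 drops to a single bond. In the product an open chain runs from the trimethylsilyloxy group on C7 through C8 and C6 to C1, which ends in the ketene oxygen.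

How high does the saddle point between these two structures lie? From which point is the height counted? Does the number move when the level of theory or the medium is changed? And where does the step end?

The step starts from one molecule, so the count needs no pair of partners. Energies are given in electronic energy at ωB97M-V/def2-TZVP//B3LYP-D3(BJ)/def2-SVP in the gas phase, unless something else is named, and a barrier is counted from the reactant at its lowest located minimum. The ring opening faces a 25.0 kcal/mol barrier in electronic energy above the reactant at its lowest located minimum at ωB97M-V/def2-TZVP//B3LYP-D3(BJ)/def2-SVP in the gas phase. The minimum at the reactant end of the path offers a starting point of its own. From that end, the saddle point shows a 25.0 kcal/mol barrier in electronic energy above the minimum at the reactant end of the path at ωB97M-V/def2-TZVP//B3LYP-D3(BJ)/def2-SVP in the gas phase.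

What do other levels make of the same geometries? One set of structures, the saddle point and the minima on both sides as optimised at B3LYP-D3(BJ)/def2-SVP, gives a barrier in electronic energy above the reactant at its lowest located minimum in the gas phase of 21.9 kcal/mol at B3LYP-D3(BJ)/def2-SVP, 24.2 kcal/mol at M06-2X/6-311+G(d,p), 24.1 kcal/mol at M06-2X/def2-TZVP and 25.0 kcal/mol at ωB97M-V/def2-TZVP. Two shifts belong beside these values. Going from B3LYP-D3(BJ)/def2-SVP to M06-2X/6-311+G(d,p)//B3LYP-D3(BJ)/def2-SVP, in electronic energy in the gas phase, raises the barrier, counted from the reactant at its lowest located minimum, by 2.3 kcal/mol. For the other basis set, going from B3LYP-D3(BJ)/def2-SVP to M06-2X/def2-TZVP//B3LYP-D3(BJ)/def2-SVP, in electronic energy in the gas phase, raises the barrier, counted from the reactant at its lowest located minimum, by 2.2 kcal/mol.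

One variation remains. Going from the gas phase to a conductor-like polarizable continuum model of acetonitrile at B3LYP-D3(BJ)/def2-SVP, in electronic energy, moves the barrier, counted from the reactant at its lowest located minimum, by 0.9 kcal/mol, which counts as about the same. Going from the gas phase to the SMD (solvation model based on density) continuum model of acetonitrile at B3LYP-D3(BJ)/def2-SVP, in electronic energy, raises the barrier, counted from the reactant at its lowest located minimum, by 1.3 kcal/mol. For the remaining medium, going from the gas phase to a conductor-like polarizable continuum model of toluene at B3LYP-D3(BJ)/def2-SVP, in electronic energy, moves the barrier, counted from the reactant at its lowest located minimum, by 0.5 kcal/mol, which counts as about the same.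

Where does the step lead? The ring opening has a reaction energy in electronic energy between the minima at the two ends of the path at B3LYP-D3(BJ)/def2-SVP in the gas phase that comes to 0.2 kcal/mol. The same path has a reaction energy in electronic energy between the minima at the two ends of the path at ωB97M-V/def2-TZVP//B3LYP-D3(BJ)/def2-SVP in the gas phase that comes to 1.3 kcal/mol.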